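Student: In what way does the hydroxyl group get from one carbon to the other while a three-membered ring closes, and how high is the climb?

Start with what is drawn. The reactant is `C/C(N)=N/CC(=O)O`, with labels `C/[C:8](N)=[N:5]/C[C:3](=O)[OH:4]`. C8 carries a methyl group and an amino group and is double-bonded to N5. N5 is joined through a methylene group to C3, the carbon of the carboxylic acid, and C3 bears a carbonyl oxygen and the hydroxyl oxygen O4. The product is `C[C:8](N)([OH:4])[N:5]1C[C:3]1=O`. In it N5, the methylene carbon and C3 make up a ring of three atoms, C3 keeps its carbonyl oxygen, and C8 now holds the methyl group, the amino group, N5 and the hydroxyl group.

Three bonds change as drawn. C3-N5 forms. C8-O4 forms. C3-O4 breaks. The bond C8-N5 drops to a single bond. The reacting atoms C3, N5, C8 and O4 make a ring of four atoms at the transition state.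

What would one expect from these structures alone? The forecaster reasoned that the amino group pushes electron density toward N5, and it reasoned that N5 should therefore attack the polarized carbonyl carbon C3. It expected C3-N5 to begin forming ahead of the stretching of C3-O4. The forecaster thought that positive charge building up on the amidine unit would then draw O4 over to C8. The path should thus run as nitrogen attack and then hydroxyl migration, with a single transition state. The forecaster judged the product to be much poorer in energy than the reactant, and it expected a transition state lying late on the path. The forecaster argued that a small ring would form and conjugation would be lost, with a hydroxyl group that would have to move with no proton relay, so it expected a very high barrier.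

Now walk along the path. Two conventions come before the numbers: energies are given in electronic energy at B3LYP-D3(BJ)/def2-SVP in the gas phase, unless something else is named, and a barrier is counted from the minimum at the reactant end of the path; and bond orders are Wiberg bond orders in the IAO basis.

Look at the four-atom ring at the reactant end of the stretch, and ask how far N5 stands from C3 and O4 from C8. The calculation finds that at 1% of the stretch of the path in which the bonds change the electronic energy at B3LYP-D3(BJ)/def2-SVP in the gas phase is 28.4 kcal/mol above the minimum at the reactant end of the path, with C3-N5 at 2.16 Å (bond order 0.07), C8-O4 at 2.70 Å (0.00), C3-O4 at 1.39 Å (0.99).

Next look at the same three bonds at the other end of the stretch, where the hydroxyl group has its new place. There the calculation finds that at 100% of that stretch the energy is 48.2 kcal/mol, with C3-N5 at 1.39 Å (bond order 1.04), C8-O4 at 1.45 Å (0.89), C3-O4 at 2.40 Å (0.02).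

Where between these ends is the top? The calculation answers that the transition state lies at 63% of the stretch of the path in which the bonds change. On the position: the blind forecast that the transition state would be late does not hold: judged by how far the bond changes have come, the transition state is central.

Do the nitrogen attack and the departure of the oxygen come one after the other? According to the calculation, at the transition state, C3-O4 and C3-N5 are about equally far along. On the sequence: the blind forecast that C3-N5 would change before C3-O4 along the path stays open: the calculation does not settle it. On the shape of the path: the forecast that the path would run in two stages does not hold: along the path the bonds change in one stage.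

That leaves the height. The calculation gives a 74.5 kcal/mol barrier in electronic energy above the minimum at the reactant end of the path at B3LYP-D3(BJ)/def2-SVP in the gas phase. A second calculation on the same geometries gives a 73.5 kcal/mol barrier in electronic energy above the minimum at the reactant end of the path at ωB97M-V/def2-TZVP//B3LYP-D3(BJ)/def2-SVP in the gas phase. On the height: the blind forecast of 55.0 kcal/mol for the barrier in electronic energy above the minimum at the reactant end of the path at B3LYP-D3(BJ)/def2-SVP in the gas phase came out 19.5 kcal/mol too low.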